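Bonds to make and break, atom by atom, for this one: `FC(F)(F)[C:2]1=[CH:8][C@H:1](Oc2ccccc2)[O:7]1>>FC(F)(F)[C:2](/[CH:8]=[CH:1]/Oc1ccccc1)=[O:7]`. As drawn, from left to right, this step is a four-electron ring opening of a 2H-oxete. O7-C1 breaks. Nothing forms between atoms that were unbonded on the left. O7-C2 rises to a double bond, C8-C1 rises to a double bond, and C2-C8 drops to a single bond. Note to self: that makes one broken link and three bonds whose drawn order changes, all within one chain of atoms.

The left side is one molecule, a four-membered ring of one oxygen and three carbons with a single double bond in the ring. The right side is one molecule too, an open chain: a trifluoromethyl ketone whose carbonyl carbon bears a vinyl group, and the far end of that vinyl group is an enol ether oxygen carrying the phenyl ring.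

Atom by atom: O7 starts as the ring oxygen, an ether oxygen spanning C1 and C2, and ends as the carbonyl oxygen on C2. C1 is the drawn stereocentre on the left, a saturated carbon; on the right it is an alkene carbon and the stereocentre is gone. Across the new C8-C1 double bond, C2 and the phenoxy oxygen stand trans to each other. The trifluoromethyl group stands on C2, the phenoxy group on C1, and C1 and C8 each bear one hydrogen.

Geometries, harmonic frequencies and energies are all computed at B3LYP-D3(BJ)/def2-SVP in the gas phase; both reaction energies are taken between the reactant and the product, each at its lowest located minimum, the reactant side's energy being taken off the product side's; throughout this class one molecule becomes another; free energies are for ideal gases at 298.15 K, each species at 1 atm. This step's reaction energy: -30.5 kcal/mol in electronic energy, -31.8 kcal/mol in free energy; the correction is -1.3 kcal/mol. By itself the entropy term is -1.5 kcal/mol: no molecule is gained or lost, so little free motion is traded for vibration or back; the rest of the correction, +0.2 kcal/mol, is zero-point energy and thermal enthalpy. Class aside, over 14,077 computed steps in which one molecule becomes another, none larger than 26 non-hydrogen atoms, the middle one of the corrections is 0.0 kcal/mol; four in five stay between -1.7 kcal/mol and +2.8 kcal/mol; so a step of no known class is estimated by its electronic reaction energy unchanged, with 2.8 kcal/mol as the margin. Narrowed to this class (319 counted steps) the median correction is -1.3 kcal/mol and four in five fall between -2.0 kcal/mol and -0.7 kcal/mol; this step lies inside that range. Knowing the class sharpens the estimate: take 1.3 kcal/mol off the electronic reaction energy of a further step to reach the one in free energy, margin 0.7 kcal/mol, that range's farthest reach from its median; neither margin says how accurate a reaction energy is at this level: each measures the spread of the correction. On this step the coarser rule adds nothing: -30.5 kcal/mol against -31.8 kcal/mol computed, 1.3 kcal/mol apart, inside the coarser rule's margin of 2.8 kcal/mol. With the class's median, -30.5 kcal/mol less 1.3 kcal/mol, the estimate for this step, -31.8 kcal/mol, meets the computed value to the tenth; here the class's rule comes nearer.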